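`FC(F)(F)[C:1](=[CH2:6])[N-:5][N+:8]#[C:7]c1ccccc1`

The drawing puts a trifluoromethyl group on C1 and a phenyl group on C7: `FC(F)(F)[C:1](=[CH2:6])[N-:5][N+:8]#[C:7]c1ccccc1>>FC(F)(F)[C:1]1=[N:5][N:8]=[C:7](c2ccccc2)[CH2:6]1`. As drawn, from left to right, this step is a 1,5-electrocyclisation of an N-vinyl nitrile imine. The reactant is an open chain, and the atoms that matter run in the order C6, C1, N5, N8, C7. C6 is a bare methylene end with two hydrogens and no substituent, tied to C1 by a double bond. C1 carries the trifluoromethyl group, and its remaining bond goes to N5. N5 bears the formal negative charge and has just two neighbours, C1 and N8. N8 bears the formal positive charge and is tied to C7 by a triple bond. C7 has N8 and the phenyl ring as its only neighbours. Nothing leaves and nothing comes in: both sides of the arrow have the same atoms, so one molecule closes on itself. The two ends of the chain, C6 and C7, are the atoms that join. C7-C6 forms, and it is the only new bond between atoms that were apart in the reactant. C1-C6 drops to a single bond. N5-C1 rises to a double bond. C7-N8 drops from a triple to a double bond. The two nitrogens stay bonded to each other, single as drawn on both sides, and the phenyl ring and the trifluoromethyl group come through untouched. What is new in `FC(F)(F)[C:1]1=[N:5][N:8]=[C:7](c2ccccc2)[CH2:6]1` is a five-membered ring with no formal charges, in which C6 keeps its two hydrogens and stands between C1 and C7. Geometries from B3LYP-D3(BJ)/def2-SVP; on them electronic energies in the gas phase, barriers from the reactant at its lowest located minimum. -1.3 kcal/mol: by so much this step's barrier moves from B3LYP/def2-SVP, 20.6 kcal/mol, to B3LYP-D3(BJ)/def2-SVP, 19.3 kcal/mol. The class's own record, 52 steps computed alike: a median move of -1.8 kcal/mol, eight of ten from -2.0 kcal/mol to -1.2 kcal/mol: this step lies inside that span. Add the class's median to a barrier at B3LYP/def2-SVP: in eight of ten or more of these steps the sum lay within 0.6 kcal/mol of the barrier at B3LYP-D3(BJ)/def2-SVP; on a next step of the class allow for as much. This step's own sum, 18.8 kcal/mol, misses its barrier at B3LYP-D3(BJ)/def2-SVP by 0.5 kcal/mol: within the allowance; without the median added the miss is 1.3 kcal/mol; this step is itself among the 52 steps counted.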